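`CC/[N:5]=[C:6](\C)[N:8](C)[C:2](=O)COC(C)=O`

Look at the bonds you have to make and break, C2-N5 to make and C2-N8 to break, in this reaction: `CC/[N:5]=[C:6](\C)[N:8](C)[C:2](=O)COC(C)=O>>CC[N:5](/[C:6](C)=[N:8]/C)[C:2](=O)COC(C)=O`. As drawn, from left to right, this step is a 1,3-shift of an acyl group between the two nitrogens of an amidine.

What does the reactant look like around those atoms? Its amidine carbon, C6, carries a methyl group and stands between the two nitrogens. N5 is double-bonded to C6 and carries an ethyl group. N8 is singly bonded to C6, and it carries a methyl group and the acyl group. Neither nitrogen has a hydrogen on it, and you will see no hydrogen change places in this step.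

Which acyl group is it? Its carbon, C2, has a carbonyl oxygen and a methylene group. That methylene group is joined through an oxygen to an acetyl group, and this gives you an ester at the far end of the chain. None of the bonds of that ester is on your list of changes.

How many atoms carry the changes, then? Four: C2, N5, C6 and N8. Where does C2 go? C2-N5 forms and C2-N8 breaks. And what happens inside the amidine in the same step? N8-C6 rises to a double bond and C6-N5 drops to a single bond. In the product, N5 carries the acyl group beside its ethyl group and is singly bonded to C6, while N8 has kept one substituent, its methyl group, and is double-bonded to C6.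

Gas phase, electronic energies, barriers from the reactant at its lowest located minimum; the geometries come from B3LYP-D3(BJ)/def2-SVP. This step's barrier is 26.5 kcal/mol at B3LYP-D3(BJ)/def2-SVP and 28.1 kcal/mol at ωB97M-V/def2-TZVP: it moves by +1.6 kcal/mol. Eight of ten of the 49 steps of its class computed alike show a move between +0.8 kcal/mol and +2.0 kcal/mol, with a median of +1.4 kcal/mol: this step lies inside that span. Add the class's median to a barrier at B3LYP-D3(BJ)/def2-SVP: in eight of ten or more of these steps the sum lay within 0.6 kcal/mol of the barrier at ωB97M-V/def2-TZVP; on a next step of the class allow for as much. For this step the sum is 27.9 kcal/mol and the barrier at ωB97M-V/def2-TZVP 28.1 kcal/mol: 0.2 kcal/mol apart, within the allowance; taken as it is, the barrier at B3LYP-D3(BJ)/def2-SVP misses that at ωB97M-V/def2-TZVP by 1.6 kcal/mol; this step is one of the 49 steps counted.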